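How high is the barrier of this step, when one saddle point can be quoted as several numbers?

Start with what is drawn: `CO[C:1]([O:8][C@@H:7](c1ccc(Br)cc1)[CH:9]=[CH2:4])=[CH2:3]>>CO[C:1](=[O:8])[CH2:3][CH2:4]/[CH:9]=[CH:7]/c1ccc(Br)cc1`. C1 carries a methoxy group, O8 and the methylene end C3. C7 is bonded to O8 and carries a bromophenyl ring and C9, and C9 is double-bonded to the methylene end C4. Reading from left to right, C3-C4 forms and O8-C7 breaks. C1-O8 rises to a double bond, and C7-C9 rises to a double bond. C3-C1 drops to a single bond, and C9-C4 drops to a single bond.

The step drawn here, read from left to right, is a Claisen-type [3,3]-sigmatropic rearrangement of an allyl vinyl or allyl aryl ether, sulfide or amine.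

At the saddle point the reacting atoms form a ring of six atoms, in a boat shape.

The forecaster reasoned that the alkoxy group on C1 would stabilise the forming carbonyl. It reasoned that the aryl group on C7 would delocalise partial positive charge as the bond to O8 stretched. The forecaster expected both effects to ease the path. It judged that the boat would pay a penalty over the chair for eclipsing and for poorer overlap of the two allylic fragments. The forecaster reasoned that the boat would also force the aryl group and the ester fragment into a less favourable arrangement. For the overall energy, the forecaster reasoned that trading a carbon-carbon double bond and a weak carbon-oxygen single bond for a carbon-carbon single bond and a strong carbonyl double bond would release energy. It thought that the ester's remaining alkoxy group and the conjugation of the new trans alkene with the bromoaryl ring would add to that payoff.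

Now for the energies. What follows is electronic energy at ωB97M-V/def2-TZVP on geometries from B3LYP-D3(BJ)/def2-SVP in the gas phase, with each barrier counted from the reactant at its lowest located minimum, wherever nothing else is named.

The calculation finds a 24.9 kcal/mol barrier above the reactant at its lowest located minimum, in electronic energy at ωB97M-V/def2-TZVP//B3LYP-D3(BJ)/def2-SVP in the gas phase.

The blind forecast of 30.0 kcal/mol for the barrier in electronic energy above the reactant at its lowest located minimum at ωB97M-V/def2-TZVP//B3LYP-D3(BJ)/def2-SVP in the gas phase lies 5.1 kcal/mol over the calculated value.

Let us walk through the kinds of energy from there. Zero-point motion brings us to a 23.4 kcal/mol barrier above the reactant at its lowest located minimum, in electronic energy with zero-point energy at ωB97M-V/def2-TZVP//B3LYP-D3(BJ)/def2-SVP in the gas phase. The next kind of energy shows a 23.3 kcal/mol barrier above the reactant at its lowest located minimum, in enthalpy at ωB97M-V/def2-TZVP//B3LYP-D3(BJ)/def2-SVP in the gas phase. Then comes a 24.1 kcal/mol barrier above the reactant at its lowest located minimum, in free energy (harmonic, 1 atm) at ωB97M-V/def2-TZVP//B3LYP-D3(BJ)/def2-SVP in the gas phase. The treatment of the low modes brings a 23.7 kcal/mol barrier above the reactant at its lowest located minimum, in free energy (low modes after Grimme, 1 atm) at ωB97M-V/def2-TZVP//B3LYP-D3(BJ)/def2-SVP in the gas phase.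

A standard state fixes the concentration of each dissolved species, or the pressure of each gas, at which its free energy is counted. Changing it on the harmonic treatment brings a 24.1 kcal/mol barrier above the reactant at its lowest located minimum, in free energy (harmonic, 1 M) at ωB97M-V/def2-TZVP//B3LYP-D3(BJ)/def2-SVP in the gas phase. Changing it on the low-mode treatment brings a 23.7 kcal/mol barrier above the reactant at its lowest located minimum, in free energy (low modes after Grimme, 1 M) at ωB97M-V/def2-TZVP//B3LYP-D3(BJ)/def2-SVP in the gas phase.

What about the starting point of the count? The path has a starting point of its own. Counted from there, the same saddle point shows a 22.5 kcal/mol barrier above the minimum at the reactant end of the path, in electronic energy at ωB97M-V/def2-TZVP//B3LYP-D3(BJ)/def2-SVP in the gas phase.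

Where does the step lead? The step ends with a reaction energy that comes to -37.9 kcal/mol between the reactant and the product, each at its lowest located minimum, in electronic energy at ωB97M-V/def2-TZVP//B3LYP-D3(BJ)/def2-SVP in the gas phase.

The blind forecast of -30.0 kcal/mol for the reaction energy in electronic energy between the reactant and the product, each at its lowest located minimum at ωB97M-V/def2-TZVP//B3LYP-D3(BJ)/def2-SVP in the gas phase lies 7.9 kcal/mol over the calculated value.

The path shows a reaction energy that comes to -40.2 kcal/mol between the minima at the two ends of the path, in electronic energy at ωB97M-V/def2-TZVP//B3LYP-D3(BJ)/def2-SVP in the gas phase.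

The geometry level shows a reaction energy that comes to -41.0 kcal/mol between the minima at the two ends of the path, in electronic energy at B3LYP-D3(BJ)/def2-SVP in the gas phase.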